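`CC[C@H:5]1[S:2][CH:3]=[C:1]1C>>CC/[CH:5]=[C:1](\C)[CH:3]=[S:2]`

`CC(C)O[C@@H:5]1[C:1](C)=[CH:3][S:2]1>>CC(C)O/[CH:5]=[C:1](\C)[CH:3]=[S:2]`

One class holds both reactions shown: taken from left to right as drawn, either one is a four-electron ring opening of a 2H-thiete.

In the ethyl member and the isopropoxy member alike, the bond changes fall on the same labelled atoms: S2, C3, C1 and C5. Each left-hand side is a four-membered ring of one sulfur and three carbon atoms with one carbon-carbon double bond. Each right-hand side is an open chain with two double bonds. S2-C5 breaks, so the ring is gone. C3-C1 drops to a single bond. C1-C5 rises to a double bond, and S2-C3 rises to a double bond. The one group changed stands on C5: an ethyl group in the ethyl member, an isopropoxy group, bound through its oxygen, in the isopropoxy member. On the left-hand side that group sits on an atom whose bonds change, the ring carbon between S2 and C1. On the right-hand side it sits on the same atom, the end of the chain C5, C1, C3, S2.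

A reaction energy is, for both members, the difference between the reactant and the product, each at its lowest located minimum, left-hand side subtracted from right-hand side; reactants and products keep the structures optimised at B3LYP-D3(BJ)/def2-SVP, where their harmonic frequencies are computed as well; only the kind of energy changes; level and medium stay B3LYP-D3(BJ)/def2-SVP and the gas phase; reaction energies are ranked with their signs, the more negative being the lower, and not ranked at 1.0 kcal/mol or less apart; in the zero-point-corrected energy each molecule's electronic energy is raised by the zero-point energy of its harmonic vibrations.

In electronic energy the reaction energy of the ethyl member is -7.9 kcal/mol and that of the isopropoxy member -15.8 kcal/mol; the two differ by 7.9 kcal/mol, with the isopropoxy member the lower.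

The reaction energies in the zero-point-corrected energy are -7.9 kcal/mol (the ethyl member) and -15.7 kcal/mol (the isopropoxy member): the isopropoxy member is lower in reaction energy by 7.8 kcal/mol.

The difference, the isopropoxy member's reaction energy less the ethyl member's, is itself a reaction energy: that of a formal exchange, the isopropoxy member's reaction run forwards and the ethyl member's run backwards.

The step from electronic energy to the zero-point-corrected energy changes the reaction energy of the ethyl member by 0.0 kcal/mol and that of the isopropoxy member by +0.1 kcal/mol; the difference between the two changes by 0.1 kcal/mol, from -7.9 kcal/mol to -7.8 kcal/mol.

For this class the count runs over 35 pairs, which draw on 31 reactions: signs aside, the median is 0.1 kcal/mol for a reaction energy's shift and 0.2 kcal/mol for a difference's change, and 0.3 kcal/mol bounds the change in eight pairs out of ten; a lower member is named in electronic energy in 26 pairs; in the zero-point-corrected energy that member stays lower in 26, gives way in none, and the call is too close in none; that count includes this pair.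

In the case of one more pair from this class, no correction is applied: the difference in electronic energy is taken over in the zero-point-corrected energy, and eight times out of ten that misses by 0.3 kcal/mol or less; in 26 of the 26 ranked pairs the lower member stays the same; for a single reaction energy the median shift, 0.1 kcal/mol, is not above the 0.2 kcal/mol by which a difference changes; whether the harmonic treatment is right in itself, these counts do not say.

The rule, applied to this pair, misses by 0.1 kcal/mol, within the 0.3 kcal/mol allowed; in electronic energy as in the zero-point-corrected energy, the lower reaction energy belongs to the isopropoxy member.

How often such an estimate holds was counted on some computed cases of the class; for further cases it may hold less often.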